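Start at the reactant end of the path, where no bond has started to change and the drawing is all there is to go on. The reaction as drawn is `O=[N+]([O-])c1cccc([N:3]=[N+:1]=[N-:9])c1.O=C1OC[CH:6]=[CH:2]1>>O=C1OC[C@@H:6]2[N:9]=[N:1][N:3](c3cccc([N+](=O)[O-])c3)[C@H:2]12`. The step drawn here, read from left to right, is a 1,3-dipolar cycloaddition of an azide to an alkene.

Read the left side atom by atom. The azide has three nitrogens in a row: N3 carries the benzene ring, N1 in the middle bears the formal positive charge, and N9 at the end bears the formal negative charge. The benzene ring also carries a nitro group, meta to N3. The partner is a five-membered ring that holds one ring oxygen and a carbonyl group. C2 and C6 are its two alkene carbons: C2 is attached to the carbonyl carbon, and C6 to the ring methylene carbon.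

Now the right side. Two bonds form, N3-C2 and N9-C6. C2-C6 drops to a single bond, and so does N3-N1. N9 and N1 are joined by a double bond in the drawn product. Each of C2 and C6 now carries a nitrogen, and the drawing shows a second five-membered ring that shares an edge with the old one. N3 keeps its benzene ring.

A drawing stops there; the path has to come from the calculation. For the energies, what follows is electronic energy at B3LYP-D3(BJ)/def2-SVP in the gas phase, with each barrier counted from the complex of the two partners, wherever nothing else is named. For the bonds, by bond order is meant the Wiberg bond order in the IAO basis, by charge the IAO charge.

Where does the transition state lie? The transition state lies at 49% of the stretch of the path in which the bonds change. What do N3-C2 and N9-C6 look like at that point? Once 49% of the stretch of the path in which the bonds change lies behind, the electronic energy at B3LYP-D3(BJ)/def2-SVP in the gas phase has come to 23.4 kcal/mol above the complex of the two partners; N3-C2 measures 2.10 Å (bond order 0.33), N9-C6 measures 2.06 Å (0.41). How high is the barrier? The calculation gives a 23.4 kcal/mol barrier above the complex of the two partners, in electronic energy at B3LYP-D3(BJ)/def2-SVP in the gas phase. Beside it stands a 28.2 kcal/mol barrier above the complex of the two partners, in electronic energy at ωB97M-V/def2-TZVP//B3LYP-D3(BJ)/def2-SVP in the gas phase. Early or late, then, by the forming bonds? The two forming bonds have made 38% of their change in bond order at the transition state, on average: by that measure (under 40% early, over 60% late) it is early; where it lies on the way, in per cent of the stretch, is another measure. The path has a single stage.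

What do N3-C2 and N9-C6 measure once the stretch has run out? Once 100% of the stretch of the path in which the bonds change lies behind, the electronic energy at B3LYP-D3(BJ)/def2-SVP in the gas phase has come to 5.8 kcal/mol below the complex of the two partners; N3-C2 measures 1.58 Å (bond order 0.89), N9-C6 measures 1.53 Å (0.95). The path goes on beyond the point at 100% of that stretch: the energy there is still 7.3 kcal/mol above the minimum at the product end of the path. The step has a reaction energy of -13.1 kcal/mol between the minima at the two ends of the path, in electronic energy at B3LYP-D3(BJ)/def2-SVP in the gas phase.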